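The question is which bonds change in `COC[S@:6](C)=O.C[C:7](=[O:4])[O:3][OH:2]>>COC[S@:6](C)(=O)=[O:2].C[C:7]([OH:4])=[O:3]`, how high the barrier of that step is, and what margin to keep on a further step of its class. In `COC[S@:6](C)=O` the sulfur atom S6 carries one oxygen by a double bond, a methyl group and a methoxymethyl group, whose methylene carbon stands next to S6. In `C[C:7](=[O:4])[O:3][OH:2]` the carbonyl carbon C7 carries a methyl group, the doubly bonded oxygen O4 and the peroxide oxygen O3, and O3 is joined by a single bond to the terminal oxygen O2, which carries the hydrogen H2. The step drawn here, read from left to right, is an oxidation of a sulfoxide to a sulfone by a peracid. The barrier is computed for the neutral sulfoxide and the neutral peracid in the gas phase, so it gives no rate, and this step alone does not show how a sulfoxide compares with its sulfide. Sulfur S6 is the atom that receives an oxygen, and O2 is the oxygen it receives: S6-O2 forms and O2-O3 breaks. The hydrogen changes oxygen in the same step: O2-H2 breaks and H2-O4 forms. At the carbon C7, C7-O4 drops to a single bond and O3-C7 rises to a double bond. In the sulfone, S6 now bears two doubly bonded oxygens, and in the carboxylic acid, O4 now bears the former H2.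

The two barriers told here count from the separated molecules; in this class two molecules meet at the saddle point; all at B3LYP-D3(BJ)/def2-SVP, geometries and harmonic frequencies too, as ideal gases at 298.15 K and 1 atm each. To reach a free energy of activation the electronic barrier is corrected for zero-point energy, for thermal enthalpy and, through minus the temperature times its change, for entropy. This step's barrier: 4.7 kcal/mol in electronic energy, 15.2 kcal/mol in free energy; the correction is +10.5 kcal/mol. Two molecules become one unit at the saddle point, so free motion turns into vibration: the entropy term alone comes to +10.5 kcal/mol. 53 steps counted for the class: a median correction of +11.0 kcal/mol, four in five between +10.4 kcal/mol and +11.7 kcal/mol; this step's correction lies inside that range. The rule to carry over: electronic barrier plus 11.0 kcal/mol gives the barrier in free energy, within 0.7 kcal/mol for at least four in five counted steps. Applied here the rule yields 15.7 kcal/mol, the calculation 15.2 kcal/mol; that leaves 0.5 kcal/mol, which is inside the margin.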